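`[cH:6]1[cH:1][n:8][n:7][cH:4][n:3]1.COB(OC)[CH:9]=[CH2:10]`

A synthetic chemist looks at the neighbours of the reacting atoms before anything else. In the ring, C4 carries a hydrogen and stands between N3 and N7, while C1 carries a hydrogen and has C6 and N8 beside it. On the vinyl partner, C9 carries the boron with its two methoxy groups, and C10 is the bare methylene end. Drawn out, the step is `[cH:6]1[cH:1][n:8][n:7][cH:4][n:3]1.COB(OC)[CH:9]=[CH2:10]>>COB(OC)[C@@H:9]1[C@H:1]2[CH:6]=[N:3][C@H:4]([N:7]=[N:8]2)[CH2:10]1`.

The step drawn here, read from left to right, is a Diels-Alder reaction of an azine with an alkene or allene.

Two bonds form, C1-C9 and C4-C10. The drawing links C1 and C4 through C9 and C10, which leaves a bridged bicycle. In the drawn product, N7 and N8 are joined by a double bond, and so are C6 and N3, while C9-C10 has dropped from a double to a single bond.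

The forecaster reasoned that C4 would attract the incoming carbon first because it sits between two ring nitrogens. It also reasoned that the boron group would draw density away from C9 and leave C10 as the end that reaches out. From these two points the forecaster expected C4-C10 to change before C1-C9. The forecaster judged the vinyl partner weak and expected the barrier to show it. The forecaster pictured a central transition state. The second bond should close continuously once the other is established, and the path should run in one stage with no intermediate.

For the numbers, here the level is B3LYP-D3(BJ)/def2-SVP in the gas phase, energies are told in electronic energy and a barrier is measured from the complex of the two partners, save where something else is named. Bond orders are Wiberg bond orders in the IAO basis.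

On C1-C9 and C4-C10, 3% of the way along the stretch of the path in which the bonds change, the electronic energy at B3LYP-D3(BJ)/def2-SVP in the gas phase lies 7.2 kcal/mol above the complex of the two partners; C1-C9 measures 2.67 Å (bond order 0.05), C4-C10 measures 2.59 Å (0.06). Then, on C1-C9 and C4-C10, 49% of the way along that stretch, the energy lies at 19.5 kcal/mol; C1-C9 measures 2.22 Å (bond order 0.31), C4-C10 measures 2.11 Å (0.38).

The point at 49% of that stretch is not the path's end: its energy stands 25.7 kcal/mol above the minimum at the product end of the path. The calculation gives a -6.2 kcal/mol reaction energy at B3LYP-D3(BJ)/def2-SVP in the gas phase, in electronic energy, between the minima at the two ends of the path.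

Where does the transition state lie? The transition state is reached at 54% of the stretch of the path in which the bonds change. The blind forecast that the transition state would be central holds: early or late is judged here by the bond orders: on average the two forming bonds have come 43% of their way at the transition state (early under 40%, late over 60%), which makes it central; the place on the way, in per cent of the stretch, is a second measure.

Do C1-C9 and C4-C10 change together or one after the other? C1-C9 is half changed at 61% of the stretch of the path in which the bonds change, and C4-C10 is half changed at 56% of that stretch. The blind forecast that C4-C10 would change before C1-C9 along the path has the numbers leaning in its favour: they put C4-C10 ahead, though not by enough on every measure for a firm call.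

And the shape of the whole path? The forecast that the path would run in one stage holds: the path runs in one stage.

How high is the pass for this pair? It comes to a barrier of 21.4 kcal/mol at ωB97M-V/def2-TZVP//B3LYP-D3(BJ)/def2-SVP in the gas phase, in electronic energy, above the complex of the two partners. Beside it stands a barrier of 19.8 kcal/mol at B3LYP-D3(BJ)/def2-SVP in the gas phase, in electronic energy, above the complex of the two partners. The blind forecast of 22.0 kcal/mol for the barrier in electronic energy above the complex of the two partners at B3LYP-D3(BJ)/def2-SVP in the gas phase came out 2.2 kcal/mol too high. This step's reaction energy is better taken from ωB97M-V/def2-TZVP, which on the same geometries gives -11.5 kcal/mol.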